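In `CCC[CH2:6][C:8][O:7]C>>CCC/[CH:6]=[CH:8]\[O:7]C` the reacting atoms are two neighbouring carbons, and each carries one group that takes no direct part in the change. C8 bears the methoxy group through O7, and C6 bears a propyl chain. The step drawn here, read from left to right, is a 1,2-shift of hydrogen in a singlet carbene. The reactant `CCC[CH2:6][C:8][O:7]C` is an open-chain molecule: a straight chain of five carbons ends at C8, the carbene carbon, and O7 links C8 to a methyl group. C8 is drawn with bonds to two heavy atoms, C6 and O7, and it carries no hydrogen. C6 is a methylene carbon, holding H6, one further hydrogen, C8 and the propyl chain. Neither side of the drawing has a ring or a formal charge.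

Three named atoms make up the direct change: H6, C6 and C8. One bond breaks and one forms: H6-C6 breaks and H6-C8 forms, so H6 passes from C6 to its neighbour C8. C6-C8 rises to a double bond. The product `CCC/[CH:6]=[CH:8]\[O:7]C` is an enol ether, in which C6 bears the propyl chain and one hydrogen while C8 bears O7 and the former H6. Reactant and product are isomers, with one molecule on each side of the arrow and no atom gained or lost. The propyl chain is drawn unchanged on both sides, O7 stays on C8, and the methyl group stays on O7.

Counted from the reactant at its lowest located minimum; in this class one molecule passes through the saddle point; all at B3LYP-D3(BJ)/def2-SVP, geometries and harmonic frequencies too, as an ideal gas at 298.15 K and 1 atm. Added here are the changes in zero-point energy and thermal enthalpy and the entropy term, which is minus the temperature times the change in entropy. This reaction's barrier: 20.5 kcal/mol in electronic energy, 18.0 kcal/mol in free energy; the correction is -2.5 kcal/mol. By itself the entropy term is -0.1 kcal/mol: on one molecule's way to the saddle point, translation and nearly all rotation stay as they were. 117 reactions counted for the class: a median correction of -1.6 kcal/mol, four in five between -2.6 kcal/mol and -0.8 kcal/mol; here it lies inside that range. For a further reaction of the class: its electronic barrier less 1.6 kcal/mol, margin 1.0 kcal/mol: enough in at least four of five counted reactions. 20.5 kcal/mol less 1.6 kcal/mol leaves 18.9 kcal/mol; computed: 18.0 kcal/mol; the gap, 0.9 kcal/mol, lies inside the margin.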